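The discussion opens at the reactant end of the path, on the left side of this step: `CS[C:2](=[S:8])[O:4][c:5]1cccc(-c2ncco2)c1>>CS[C:2]([S:8][c:5]1cccc(-c2ncco2)c1)=[O:4]`. The step drawn here, read from left to right, is a 1,3 shift of an aryl group from oxygen to sulfur in O-aryl thiono compounds. On the left, C2 carries three neighbours: the sulfur of a methylthio group, S8 through a double bond, and O4 through a single bond. O4 links C2 to C5, a carbon of a benzene ring, and S8 is bonded to C2 alone. The same benzene ring bears, meta to C5, a five-membered ring with one nitrogen and one oxygen, attached through the carbon that lies between those two heteroatoms.

On the right side of the arrow, the methylthio group and both rings are drawn as they were. C5 is now bonded to S8, and O4 is bonded to C2 alone. C2 keeps three neighbours on both sides. Reading the two drawings against each other settles the bookkeeping: C5-O4 breaks and C5-S8 forms, while C2-S8 drops to a single bond and O4-C2 rises to a double bond. S8 and O4 are both attached to C2, so the aryl group passes between two atoms that share one neighbour. Four atoms carry the whole redrawing: C5, O4, C2 and S8.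

The setting, unless another is named: electronic energy, B3LYP-D3(BJ)/def2-SVP, the gas phase, with a barrier measured from the minimum at the reactant end of the path. Throughout, bond orders are Wiberg bond orders in the IAO basis.

The distances to watch run from C5 to O4 and to S8: once 3% of the stretch of the path in which the bonds change lies behind, the electronic energy at B3LYP-D3(BJ)/def2-SVP in the gas phase has come to 17.0 kcal/mol above the minimum at the reactant end of the path; C5-S8 measures 2.60 Å (bond order 0.06), C5-O4 measures 1.47 Å (0.89).

The discussion now turns to the saddle point of the path. Where does the transition state lie? The transition state is reached at 48% of the stretch of the path in which the bonds change. And how far along is it by bond order? The two forming and breaking bonds have made 53% of their change in bond order at the transition state, on average: by that measure (under 40% early, over 60% late) it is central; where it lies on the way, in per cent of the stretch, is another measure. The path runs in one stage. How high does it stand? The step carries a barrier that comes to 40.3 kcal/mol in electronic energy above the minimum at the reactant end of the path at B3LYP-D3(BJ)/def2-SVP in the gas phase. Beside it stands a barrier that comes to 41.8 kcal/mol in electronic energy above the minimum at the reactant end of the path at ωB97M-V/def2-TZVP//B3LYP-D3(BJ)/def2-SVP in the gas phase.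

C5 is once more the atom to read, through its distances to S8 and O4: once 98% of the stretch of the path in which the bonds change lies behind, the electronic energy at B3LYP-D3(BJ)/def2-SVP in the gas phase has come to 12.5 kcal/mol above the minimum at the reactant end of the path; C5-S8 measures 1.98 Å (bond order 0.94), C5-O4 measures 2.28 Å (0.03). The point at 98% of that stretch is not the path's end: its energy stands 25.7 kcal/mol above the minimum at the product end of the path. The calculation finds a reaction energy of -13.2 kcal/mol in electronic energy between the minima at the two ends of the path at B3LYP-D3(BJ)/def2-SVP in the gas phase.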